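In this case the forecaster had the drawn structures, the bonds that change, the level and the medium, and it had no number from the calculation. The reactant, `[H]/[O+]=[C-:7]/[C:4]([CH3:6])=[C:3]=[O:2]`, carries the methyl group C6 on C4. C4 is bound to C7, which bears the hydroxyl oxygen, and to C3, which bears O2. The drawing gives C7 a formal negative charge and its oxygen a formal positive charge. In the product, `[CH3:6][C:3](=[O:2])[C:4]#[C:7]O`, C6 stands on C3, C3 carries O2 as a carbonyl, and C7 and C4 are joined by a triple bond. In the same step C6-C3 forms, C6-C4 breaks and C3-C4 drops to a single bond, as does the drawn double bond from C7 to its oxygen. The height of the barrier, the lengths of the two bonds to C6 at the transition state and the position of the saddle point along the path cannot be read off a drawing.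

The forecaster pictured the step as a shift of the methyl group from C4 to its neighbour C3. It pictured C7 as a singlet carbene whose empty orbital would be fed by the hydroxyl oxygen. The forecaster reasoned that the pi electrons of C3-C4 would be pushed toward C3 and O2, and that the lone pair on C7 would be drawn into a new pi bond with C4. It argued that a carbene and a cumulated ketene would be traded for an ordinary carbonyl and a triple bond, so the step should be strongly exothermic.

Three considerations should then bear on the barrier. The forecaster thought that a methyl group would migrate more reluctantly than hydrogen, because its carbon would have to bond to two centres through one orbital. It reasoned that the shift would land across a double bond and not on the carbene carbon itself, so the push from the carbene would arrive only by relay. It expected the hydroxyl on C7 to stabilise the carbene in the reactant, which would raise the barrier somewhat. The forecaster judged these points together and named a single figure for the barrier.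

A bridging methyl between two neighbouring carbons was expected to sit roughly equidistant from both. The forecaster reasoned that the exothermicity would shift the saddle point toward the reactant side. It expected the breaking C6-C4 bond to stay shorter than the forming C6-C3 bond, and it concluded that the transition state would be early.

The calculation can now be taken item by item, beginning with the energy. Energies are given in electronic energy at M06-2X/def2-TZVP//B3LYP-D3(BJ)/def2-SVP in the gas phase, unless something else is named, and a barrier is counted from the minimum at the reactant end of the path. The path has a single stage. With the saddle point and the minima on both sides kept as optimised at B3LYP-D3(BJ)/def2-SVP, the barrier in electronic energy above the minimum at the reactant end of the path in the gas phase comes to 41.7 kcal/mol at B3LYP-D3(BJ)/def2-SVP, 46.5 kcal/mol at ωB97M-V/def2-TZVP and 44.7 kcal/mol at M06-2X/def2-TZVP. The blind forecast of 22.0 kcal/mol for the barrier in electronic energy above the minimum at the reactant end of the path at M06-2X/def2-TZVP//B3LYP-D3(BJ)/def2-SVP in the gas phase was 22.7 kcal/mol too low. The step as a whole comes out with a reaction energy in electronic energy between the minima at the two ends of the path at M06-2X/def2-TZVP//B3LYP-D3(BJ)/def2-SVP in the gas phase that comes to -12.1 kcal/mol.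

Next come the distances. For the bond that breaks, the optimised structures have a C6-C4 distance of 1.51 Å at the reactant end of the path and a C6-C4 distance of 1.96 Å at the transition state. The forecast of 1.90 Å for C6-C4 was 0.06 Å too short, which counts as a hit. The bond that forms stands at a C6-C3 distance of 1.87 Å. The forecast of 2.10 Å for C6-C3 was 0.23 Å too long. Side by side, C6-C3 at the transition state, 1.87 Å, is shorter than C6-C4, 1.96 Å. The forecast that C6-C4 would stay the shorter of the two does not hold. The finished bond shows a C6-C3 distance of 1.52 Å at the product end of the path.

Distances say nothing of the electrons, so charges and bond orders come next. The charges are IAO charges and the bond orders are of Wiberg's kind, in the IAO basis, at B3LYP-D3(BJ)/def2-SVP. The calculation pairs C3 with a charge of 0.50 e at the reactant end of the path with C3 with a charge of 0.41 e at the transition state. Beside these stand C4 with a charge of -0.17 e at the reactant end of the path and C4 with a charge of -0.13 e at the transition state. The migrating group has C6 with a charge of -0.39 e at the reactant end of the path and C6 with a charge of -0.40 e at the transition state.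

Along the chain of heavy atoms the computed values are a bond order of 1.73 for C7-C4 and a bond order of 1.45 for C3-C4. The carbonyl end has a bond order of 1.87 for C3-O2. For the migrating carbon the calculation has a bond order of 0.47 for C6-C3 and a bond order of 0.40 for C6-C4. C6-C3 stands at 47% of its change in bond order, and C6-C4 stands at 60% of its change in bond order. On average the two forming and breaking bonds stand at 53% of their change in bond order, with a synchronicity of 0.87 at the transition state. As to the position of the saddle point on the path, the blind forecast that the transition state would be early does not hold: the saddle point is central.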